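The question: trace the step `CC(C)(C)[C:3]1([Se@:2](C)=[O:5])CC[CH2:6]1>>C[Se:2][OH:5].CC(C)(C)[C:3]1=[CH:6]CC1` from its reactant end to its product end, naming the bonds that change and giving its barrier.

The answer starts at the reactant end, with `C[Se@:2](=[O:5])[C:3]1(C(C)(C)C)CC[CH2:6]1`, a ring of four carbon atoms. C3 is a ring atom that carries a tert-butyl group and the selenium atom Se2. Se2 carries a methyl group and O5, drawn with a double bond. C6 is a ring neighbour of C3 and holds H6. The other two ring atoms are methylene groups.

The right side of the reaction holds two molecules. One is `C[Se:2][OH:5]`, in which Se2 keeps its methyl group and O5 now holds the former H6. The other is `CC(C)(C)[C:3]1=[CH:6]CC1`, a ring of four carbon atoms that keeps the tert-butyl group on C3. The bond changes can be read from these drawings. H6-O5 forms. H6-C6 breaks, and C3-Se2 breaks. C6-C3 rises to a double bond, and Se2-O5 drops to a single bond. Se2 and O5 leave the ring as one molecule.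

As drawn, from left to right, this step is a selenoxide syn elimination.

Two conventions apply from here on. Here the level is B3LYP-D3(BJ)/def2-SVP in the gas phase, energies are told in electronic energy and a barrier is measured from the minimum at the reactant end of the path, save where something else is named. The charges are IAO charges and the bond orders are of Wiberg's kind, in the IAO basis.

The path can now be followed from the reactant end. The atoms to watch are H6, O5, C6, C3 and Se2. 27% into the stretch of the path in which the bonds change, the electronic energy at B3LYP-D3(BJ)/def2-SVP in the gas phase stands at 8.5 kcal/mol above the minimum at the reactant end of the path; H6-O5 is 1.83 Å long (bond order 0.08), H6-C6 is 1.11 Å long (0.85), C3-Se2 is 2.40 Å long (0.64).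

Where does the transition state lie? The transition state is reached at 57% of the stretch of the path in which the bonds change. And what do H6-O5, H6-C6 and C3-Se2 look like there? 57% into the stretch of the path in which the bonds change, the electronic energy at B3LYP-D3(BJ)/def2-SVP in the gas phase stands at 17.0 kcal/mol above the minimum at the reactant end of the path; H6-O5 is 1.30 Å long (bond order 0.38), H6-C6 is 1.30 Å long (0.51), C3-Se2 is 2.62 Å long (0.37). How far have the forming and breaking bonds come at the transition state? The three forming and breaking bonds have made 49% of their change in bond order at the transition state, on average: by that measure (under 40% early, over 60% late) it is central; where it lies on the way, in per cent of the stretch, is another measure.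

The height of this saddle point belongs to the answer. The calculation gives the step a 17.0 kcal/mol barrier at B3LYP-D3(BJ)/def2-SVP in the gas phase, in electronic energy, above the minimum at the reactant end of the path. Beside that value stands a 24.5 kcal/mol barrier at ωB97M-V/def2-TZVP//B3LYP-D3(BJ)/def2-SVP in the gas phase, in electronic energy, above the minimum at the reactant end of the path.

The path runs in one stage. The hydrogen H6 is the atom that passes from C6 to O5. Do H6-C6 and H6-O5 change together or one after the other? Along the path H6-C6 and H6-O5 change together. And has one of the two come further at the transition state? At the transition state, H6-C6 and H6-O5 are about equally far along.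

Past the transition state, the atoms to look at are again H6, O5, C6, C3 and Se2. 96% into the stretch of the path in which the bonds change, the electronic energy at B3LYP-D3(BJ)/def2-SVP in the gas phase stands at 2.5 kcal/mol above the minimum at the reactant end of the path; H6-O5 is 0.99 Å long (bond order 0.79), H6-C6 is 1.88 Å long (0.08), C3-Se2 is 2.91 Å long (0.07). The path goes on beyond the point at 96% of that stretch: the energy there is still 9.7 kcal/mol above the minimum at the product end of the path. The calculation finds a -7.2 kcal/mol reaction energy at B3LYP-D3(BJ)/def2-SVP in the gas phase, in electronic energy, between the minima at the two ends of the path.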